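I start with what is drawn. One diazo compound is `COC(=O)C(C)=[N+]=[N-]` and the other is `CC(=[N+]=[N-])c1ccccc1`. Each meets acetylene, `C#C`. With labels, the methoxycarbonyl member reads `COC(=O)[C:2](C)=[N+:7]=[N-:6].[CH:5]#[CH:4]>>COC(=O)[C@:2]1(C)[N:7]=[N:6][CH:4]=[CH:5]1`. The phenyl member reads `C[C:2](c1ccccc1)=[N+:7]=[N-:6].[CH:5]#[CH:4]>>C[C@:2]1(c2ccccc2)[N:7]=[N:6][CH:4]=[CH:5]1`. C2 carries a methyl group in both. The second group on C2 is the one that varies: methoxycarbonyl here, phenyl there. The change therefore sits directly on a reacting atom. C2-C5 forms at that atom. N6-C4 forms at the terminal nitrogen. C2-N7 drops to a single bond. C5-C4 drops from a triple to a double bond. The product is a ring of five atoms.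

What should the group on C2 do? The forecaster reasoned that the ester group would pull electron density out of the diazo carbon by conjugation with the carbonyl. It reasoned that this would stabilize the reactant, and that the stabilization would have to be given up as C2 turned tetrahedral. It also expected a lower filled orbital and a weaker interaction with acetylene. The forecaster thought the phenyl group a softer acceptor. It expected phenyl to raise the filled orbital of the dipole and to make C2 a better nucleophilic end. It expected a smaller conjugative loss on closing the ring. The forecaster concluded that the phenyl member would have the lower barrier, and it guessed a definite figure for the gap.

The level is ωB97M-V/def2-TZVP//B3LYP-D3(BJ)/def2-SVP in the gas phase and the energies are given in electronic energy, unless something else is named; a barrier is counted from the separated molecules. On the order of the two barriers, the blind forecast that the phenyl member would have the lower barrier holds: the barrier in electronic energy above the separated molecules at ωB97M-V/def2-TZVP//B3LYP-D3(BJ)/def2-SVP in the gas phase for the methoxycarbonyl member, 16.8 kcal/mol, is higher than that for the phenyl member, 14.5 kcal/mol. Put as one difference, the barrier in electronic energy above the separated molecules at ωB97M-V/def2-TZVP//B3LYP-D3(BJ)/def2-SVP in the gas phase of the methoxycarbonyl member lies 2.3 kcal/mol above that of the phenyl member. For the size of that gap, the blind forecast of 4.0 kcal/mol for the gap by which the phenyl member would lie below the other, both barriers taken in electronic energy above the separated molecules at ωB97M-V/def2-TZVP//B3LYP-D3(BJ)/def2-SVP in the gas phase, came out 1.7 kcal/mol too large, which counts as a hit.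

Now I go to the transition states. I take each member in turn and look at the atoms that react. The charges are IAO charges and the bond orders are of Wiberg's kind, in the IAO basis, at B3LYP-D3(BJ)/def2-SVP. The transition state is early in both members. I ask how far C2-C5 and N6-C4 have come in each member. The two members are about the same in the mean share of their change in bond order that the two forming bonds have made, the charge on C5, the charge on C4 and the synchronicity, all at the transition state.

I note that and move on to what differs. The group sits on C2. That is the atom I look at next. The calculation finds that the charge on C2 at the transition state of the methoxycarbonyl member, -0.01 e, is more negative than that at the transition state of the phenyl member, 0.04 e. Then I go to the other end of the diazo chain. N6 is the terminal nitrogen, bonded to C4 in the product. In the optimised structures, the charge on N6 at the transition state of the methoxycarbonyl member, -0.06 e, is more positive than that at the transition state of the phenyl member, -0.09 e.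

Where does the step end? Both products carry the same ring, with C2 now a ring carbon bearing its two groups. In the calculation, the reaction energy in electronic energy between the separate, relaxed molecules of the two sides at ωB97M-V/def2-TZVP//B3LYP-D3(BJ)/def2-SVP in the gas phase for the methoxycarbonyl member, -49.3 kcal/mol, is higher than that for the phenyl member, -53.5 kcal/mol.

Last I look at the barriers once more, from the geometry calculation itself. The barrier in electronic energy above the separated molecules at B3LYP-D3(BJ)/def2-SVP in the gas phase for the phenyl member, 11.6 kcal/mol, is lower than that for the methoxycarbonyl member, 13.3 kcal/mol.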